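Begin with the drawn structures. The reactant `Cn1[cH:9][cH:2][cH:4][c:3]1N` is a five-membered ring holding one nitrogen, and that nitrogen carries a methyl group. C3 and C9 are the two ring carbons bonded to it. C3 bears an amino group; C9 bears a hydrogen. C2 and C4 are the two remaining ring carbons, each with one hydrogen, and they are bonded to each other.

The product `CN1[C@@H:9]2[CH:2]=[CH:4][C@:3]12N` is bicyclic. C9-C3 forms across the ring. This new bond is shared by a three-membered ring, made of the nitrogen, C9 and C3, and a four-membered ring, made of C9, C2, C4 and C3. C2-C4 rises to a double bond, the only one drawn in the product. The amino group stays on C3 and the methyl group stays on the nitrogen.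

So much the drawings tell. They give no energy. What has to be fixed before any energy means anything? The convention: barriers are counted from the minimum at the reactant end of the path; unless something else is named they are given in electronic energy, in the gas phase, at B3LYP-D3(BJ)/def2-SVP.

How high does the saddle point stand at the level that produced the geometries, and where does the product end lie? The climb comes out as a 98.2 kcal/mol barrier in electronic energy above the minimum at the reactant end of the path at B3LYP-D3(BJ)/def2-SVP in the gas phase. For the product end the calculation finds an 84.2 kcal/mol reaction energy in electronic energy between the minima at the two ends of the path at B3LYP-D3(BJ)/def2-SVP in the gas phase.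

What does the dispersion term contribute to that number? Here, at B3LYP-D3(BJ)/def2-SVP, in electronic energy, the D3(BJ) dispersion term moves the barrier, counted from the minimum at the reactant end of the path, by 0.3 kcal/mol, which counts as about the same.

What do the remaining levels return when they are applied as single points? On the geometries optimised at B3LYP-D3(BJ)/def2-SVP, the saddle point's and those of the minima on both sides, the barrier in electronic energy above the minimum at the reactant end of the path in the gas phase comes to 98.2 kcal/mol at B3LYP-D3(BJ)/def2-SVP, 97.9 kcal/mol at B3LYP/def2-SVP, 95.6 kcal/mol at M06-2X/def2-TZVP and 94.8 kcal/mol at ωB97M-V/def2-TZVP.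

By how much does each of the two triple-zeta levels differ from the geometry's own? For one, in electronic energy in the gas phase, the change from B3LYP-D3(BJ)/def2-SVP to M06-2X/def2-TZVP//B3LYP-D3(BJ)/def2-SVP lowers the barrier, counted from the minimum at the reactant end of the path, by 2.6 kcal/mol. For the other, in electronic energy in the gas phase, the change from B3LYP-D3(BJ)/def2-SVP to ωB97M-V/def2-TZVP//B3LYP-D3(BJ)/def2-SVP lowers the barrier, counted from the minimum at the reactant end of the path, by 3.4 kcal/mol.

And the product end at these two levels? One calculation yields a 78.0 kcal/mol reaction energy in electronic energy between the minima at the two ends of the path at M06-2X/def2-TZVP//B3LYP-D3(BJ)/def2-SVP in the gas phase. Its companion returns a 77.2 kcal/mol reaction energy in electronic energy between the minima at the two ends of the path at ωB97M-V/def2-TZVP//B3LYP-D3(BJ)/def2-SVP in the gas phase.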